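How high is the barrier to opening this four-membered ring, and what happens to it when the group on the ring carbon is changed?

Begin with the two drawings, `CC(=O)OC[C@H:8]1[CH:2]=[N:5][CH2:9]1` and `CCOC(=O)[C@H:8]1[CH:2]=[N:5][CH2:9]1`. Each is a ring of four atoms. The ring runs C8, C2, N5, C9 and back to C8, with a double bond between C2 and N5. The bond that breaks is C8-C9. On opening, C8-C2 rises to a double bond, C2-N5 drops to a single bond and N5-C9 rises to a double bond. The group that varies sits directly on C8, an atom that loses a bond. In the acetoxymethyl member a methylene stands between C8 and the carbonyl group. In the ethoxycarbonyl member the carbonyl carbon is bonded to C8 itself. Everything else in the two drawings is the same.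

The forecaster reasoned that a carbonyl bonded directly to C8 would conjugate with the emerging double bond and stabilise the transition state. The forecaster expected no such help from the acetoxymethyl group. The forecaster expected the ethoxycarbonyl member to have the lower barrier, and it guessed the size of the gap as well.

Before any number, note that the level is ωB97M-V/def2-TZVP//B3LYP-D3(BJ)/def2-SVP in the gas phase and the energies are given in electronic energy, unless something else is named; a barrier is counted from the reactant at its lowest located minimum. As for the two members, the blind forecast that the ethoxycarbonyl member would have the lower barrier holds: the barrier in electronic energy above the reactant at its lowest located minimum at ωB97M-V/def2-TZVP//B3LYP-D3(BJ)/def2-SVP in the gas phase for the ethoxycarbonyl member, 35.9 kcal/mol, is lower than that for the acetoxymethyl member, 38.4 kcal/mol. The blind forecast of 3.0 kcal/mol for the gap by which the ethoxycarbonyl member would lie below the other, both barriers taken in electronic energy above the reactant at its lowest located minimum at ωB97M-V/def2-TZVP//B3LYP-D3(BJ)/def2-SVP in the gas phase, came out 0.5 kcal/mol too large, which counts as a hit.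

Stated as one difference, the barrier in electronic energy above the reactant at its lowest located minimum at ωB97M-V/def2-TZVP//B3LYP-D3(BJ)/def2-SVP in the gas phase of the acetoxymethyl member lies 2.5 kcal/mol above that of the ethoxycarbonyl member. For the energies at the level of the geometries, the barrier in electronic energy above the reactant at its lowest located minimum at B3LYP-D3(BJ)/def2-SVP in the gas phase for the ethoxycarbonyl member, 31.6 kcal/mol, is lower than that for the acetoxymethyl member, 35.7 kcal/mol.

Now set the two transition states side by side, and note that the charges are IAO charges and the bond orders are of Wiberg's kind, in the IAO basis, at B3LYP-D3(BJ)/def2-SVP. Start with the bond that breaks, on the carbon that carries the changed group: C8-C9 at the transition state of the ethoxycarbonyl member, 2.16 Å, and that bond at the transition state of the acetoxymethyl member, 2.15 Å, are about the same. As for the place along the path, the transition state is central in both members. At the end point of the step, the reaction energy in electronic energy between the separate, relaxed molecules of the two sides at ωB97M-V/def2-TZVP//B3LYP-D3(BJ)/def2-SVP in the gas phase for the ethoxycarbonyl member, -4.1 kcal/mol, and that for the acetoxymethyl member, -4.3 kcal/mol, are about the same.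

That leaves the two carbons of the breaking bond. On the carbon that carries the group, the charge on C8 at the transition state of the acetoxymethyl member, -0.19 e, is more positive than that at the transition state of the ethoxycarbonyl member, -0.24 e. At the other end of that bond, the charge on C9 at the transition state of the acetoxymethyl member, -0.11 e, is more negative than that at the transition state of the ethoxycarbonyl member, -0.07 e.

How does the barrier go with the charge on C9 in this pair?

In this pair the lower barrier in electronic energy above the reactant at its lowest located minimum at ωB97M-V/def2-TZVP//B3LYP-D3(BJ)/def2-SVP in the gas phase goes with the less negative charge on C9 at the transition state.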